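Which groups sit on the reacting atoms of `CC[C:9](C)=[C:2]=O.CCC[CH:8]=[O:6]>>CCC[C@H:8]1[C@:9](C)(CC)[C:2](=O)[O:6]1`? In the ketene `CC[C:9](C)=[C:2]=O`, C9 bears a methyl group and an ethyl group, and C2 is joined to C9 by one double bond and to its oxygen by another. In the aldehyde `CCC[CH:8]=[O:6]`, which is butanal, C8 bears a propyl group and one hydrogen, and O6 is joined to C8 by a double bond.

As drawn, from left to right, this step is a [2+2] cycloaddition of a ketene with a carbonyl compound to a beta-lactone.

What stands on the product side? One molecule, `CCC[C@H:8]1[C@:9](C)(CC)[C:2](=O)[O:6]1`, holds every atom of the two reactants. It contains a four-membered ring.

Which bonds are new? Two bonds form: C9-C8 joins the substituted carbon of the ketene to the aldehyde carbon, and C2-O6 joins the central carbon of the ketene to the aldehyde oxygen.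

Which bonds of the reactants change? C9-C2 drops to a single bond. C8-O6 drops to a single bond.

What has become of the reacting atoms? C2 is now the carbonyl carbon of an ester group, and O6 is the oxygen that links that group to C8. C9 is now a quaternary carbon and a stereocentre. C8 is a stereocentre as well, and the drawing specifies the configuration at each of the two.

The class is one in which two molecules become one; each reaction energy is the difference between the separate, relaxed molecules of the two sides: what the product side has, less what the reactant side has; the geometries, the harmonic frequencies and the energies all come from one level, B3LYP-D3(BJ)/def2-SVP in the gas phase; free energies are for ideal gases at 298.15 K, each species at 1 atm. The electronic reaction energy of this step, -34.3 kcal/mol, becomes -15.6 kcal/mol in free energy: the correction amounts to +18.7 kcal/mol. By itself the entropy term is +15.1 kcal/mol: of two molecules' translation and rotation only one molecule's is left in the product; the rest of the correction, +3.6 kcal/mol, is zero-point energy and thermal enthalpy. For the 22,021 computed steps of whatever class in which two molecules become one, the largest with 28 non-hydrogen atoms, the middle one of the corrections is +18.1 kcal/mol; four in five stay between +16.1 kcal/mol and +19.7 kcal/mol; without a class to go by, the estimate is the electronic reaction energy plus 18.1 kcal/mol, give or take 2.0 kcal/mol. That count is mostly of cycloadditions, though, and a whole class of any kind can lie outside its margin, often at about 15 kcal/mol. Counting this class alone, 383 steps give a median correction of +18.2 kcal/mol, four in five between +17.1 kcal/mol and +19.0 kcal/mol; the step told here stands inside that range. The reaction energy in free energy of a further step of this class is estimated by its electronic reaction energy plus 18.2 kcal/mol, the margin being 1.1 kcal/mol, as far as that range reaches from the median; what the margin covers is the correction's spread, not the error of a reaction energy. Worked on this step, the rule by the count of molecules gives -16.2 kcal/mol; computed: -15.6 kcal/mol; 0.6 kcal/mol apart, inside the count's margin of 2.0 kcal/mol. By the class's rule the estimate is -34.3 kcal/mol plus 18.2 kcal/mol, or -16.1 kcal/mol: a gap of 0.5 kcal/mol to the computed -15.6 kcal/mol, inside that rule's margin of 1.1 kcal/mol; the nearer estimate is the class's.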